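Which groups sit on or next to the reacting atoms in this reaction, `O=[C:7]=[CH:4]Br.COc1ccccc1[CH:1]=[O:3]>>COc1ccccc1[C@H:1]1[C@@H:4](Br)[C:7](=O)[O:3]1`?

The step drawn here, read from left to right, is a [2+2] cycloaddition of a ketene with a carbonyl compound to a beta-lactone.

In the ketene `O=[C:7]=[CH:4]Br`, C7 is the central carbon of two adjacent double bonds: it bears a terminal oxygen on one side and C4 on the other. C4 is the end carbon, and it bears one bromine and one hydrogen. Nothing else is attached to this molecule.

In the aldehyde `COc1ccccc1[CH:1]=[O:3]`, C1 is the carbonyl carbon and O3 is its oxygen. C1 bears one hydrogen and a benzene ring. On that ring, the methoxy group stands on the carbon next to the one that bears C1.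

Which atoms become joined? Two bonds form, and each links one molecule to the other. C4-C1 forms between the bromine-bearing end of the ketene and the carbonyl carbon of the aldehyde. C7-O3 forms between the central carbon of the ketene and the aldehyde oxygen.

What becomes of the double bonds between the reacting atoms? C4-C7 drops to a single bond, and C1-O3 drops to a single bond. The double bond from C7 to its terminal oxygen stays as drawn, and so do the methoxy group and the benzene ring.

What is new in the product `COc1ccccc1[C@@H:1]1[O:3][C:7](=O)[C@@H:4]1Br`? It contains a four-membered ring of C1, C4, C7 and O3, closed by the two new bonds. C7 is now a ring carbonyl carbon. C4 bears the bromine and a hydrogen, and C1 bears the substituted benzene ring and a hydrogen. C1 and C4 each carry four different groups, and the drawn structure fixes the configuration at both.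

The geometries come from B3LYP-D3(BJ)/def2-SVP; the barriers, electronic energies in the gas phase, count from the separated molecules.

This step's barrier is 11.8 kcal/mol at B3LYP-D3(BJ)/def2-SVP and 17.9 kcal/mol at ωB97M-V/def2-TZVP: it moves by +6.1 kcal/mol.

That move has a median of +4.8 kcal/mol in its class (357 steps computed alike) and runs from +3.5 kcal/mol to +6.6 kcal/mol in eight of ten: this step lies inside that span.

A next step of this class computed alike: its barrier at B3LYP-D3(BJ)/def2-SVP plus the class's median, give or take 1.8 kcal/mol, is what to expect at ωB97M-V/def2-TZVP: it held in eight of ten or more of these steps.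

Held against this step: the sum, 16.6 kcal/mol, lies 1.3 kcal/mol from the barrier at ωB97M-V/def2-TZVP, 17.9 kcal/mol: inside the allowance.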